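`C=C(C)/[CH:4]=[CH:3]\[CH:5]=[CH:6]/[CH3:7]>>C=C(C)[CH2:4]/[CH:3]=[CH:5]\[CH:6]=[CH2:7]`

`C=C(C(=O)OC)/[CH:4]=[CH:3]\[CH:5]=[CH:6]/[CH3:7]>>C=C(C(=O)OC)[CH2:4]/[CH:3]=[CH:5]\[CH:6]=[CH2:7]`

One class holds both reactions shown: taken from left to right as drawn, either one is a [1,5]-sigmatropic hydrogen shift.

Both reactions share one labelled chain of five carbons, C4, C3, C5, C6 and C7, and one named hydrogen, H7. On the left-hand side, the methyl member and the methoxycarbonyl member each have an open-chain triene, whose terminal carbon C7 carries three hydrogens, H7 among them. On the right-hand side, each member has an open-chain isomer of that triene: C4 now carries two hydrogens and separates a carbon-carbon double bond from a diene that ends in a methylene group at C7. The right-hand side has the new bond H7-C4, and H7-C7 is lost. C7-C6 and C5-C3 each rise to a double bond, while C6-C5 and C3-C4 each drop to a single bond. The one changed group is a methyl group in the methyl member and a methoxycarbonyl group in the methoxycarbonyl member. It stands on the unlabelled carbon that is bonded to C4 and that also bears the other methylene end. On both sides, that carbon is a neighbour of C4, so the group stands one atom away from C4, at the opposite end of the chain from C7.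

Two reaction energies within 1.0 kcal/mol of each other are too close to call; otherwise the more negative one is named as the lower; what is compared throughout is the reaction energy at B3LYP-D3(BJ)/def2-SVP in the gas phase; right-hand side less left-hand side, taken between the reactant and the product, each at its lowest located minimum: that is either member's reaction energy; the same structures, optimised at B3LYP-D3(BJ)/def2-SVP, are used for both kinds of energy, and the harmonic frequencies come from that level; zero-point correction means adding, for each molecule, the energy that its harmonic vibrations keep at absolute zero. In electronic energy, 4.4 kcal/mol is computed as the reaction energy of the methyl member, 2.8 kcal/mol as that of the methoxycarbonyl member, so that the methoxycarbonyl member lies 1.6 kcal/mol lower. Taken in the zero-point-corrected energy, the reaction energy is 4.0 kcal/mol in the methyl member's case and 3.0 kcal/mol in the methoxycarbonyl member's; neither is named as the lower, since 1.0 kcal/mol is too close to call. On paper, the methoxycarbonyl member's reaction forwards and the methyl member's backwards add up to an exchange, whose energy is the methoxycarbonyl member's reaction energy less the methyl member's. As the kind of energy changes, the methyl member's reaction energy shifts by -0.4 kcal/mol, the methoxycarbonyl member's by +0.2 kcal/mol; the difference reads -1.6 kcal/mol in electronic energy and -1.0 kcal/mol in the zero-point-corrected energy and so changes by 0.6 kcal/mol. The count for this class covers 146 pairs built from 105 reactions: a pair's difference changes by a median of 0.1 kcal/mol, against 0.2 kcal/mol for a reaction energy alone, both as sizes; in eight pairs out of ten the change is 0.2 kcal/mol or less; of 81 pairs with a lower member in electronic energy, that member is still the lower in the zero-point-corrected energy in 74, the other one in none, and the call is too close in 7; that count includes this pair. In the case of one more pair from this class, take the difference as it stands in electronic energy and use that value in the zero-point-corrected energy: eight pairs out of ten stay within 0.2 kcal/mol; the lower member stays the lower in 74 of 81 pairs that can be ranked; the 0.1 kcal/mol of a difference compares with 0.2 kcal/mol for a reaction energy on its own: at least double; the 0.2 kcal/mol reflects how the differences scatter, not how accurate the harmonic treatment is. For this pair the rule is off by 0.6 kcal/mol, a miss outside the 0.2 kcal/mol that covers eight pairs in ten; in electronic energy the lower reaction energy belongs to the methoxycarbonyl member; in the zero-point-corrected energy the call is too close.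

How often such an estimate holds was counted on some computed cases of the class; for further cases it may hold less often.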